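What did the forecaster have to go on, and what was withheld? It had the two drawn molecules, the list of bonds that change, and the kind of energy that was asked for. It had no length, no charge, no bond order and no energy. As for names, partner A is `N#Cc1cccc([C:8]#[N+:7][O-:9])c1`, which bears N7, C8 and O9, and partner B is `COC(=O)[C:6]#[C:1]C(F)(F)F`, which bears C1 and C6. On paper the task is plain enough. C8-C1 forms and O9-C6 forms, and a ring of five atoms closes from C8, N7 and O9 on one side and C1 and C6 on the other. C6 carries the ester group and C1 the trifluoromethyl group. The product is `COC(=O)c1onc(-c2cccc(C#N)c2)c1C(F)(F)F`.

How does one get from there to a geometry? The forecaster reasoned that the ester and the trifluoromethyl group both pull density out of the triple bond. It thought that the carbon beta to the ester would be the site most open to a nucleophilic approach. The forecaster mistook the carbon end of the three-atom unit for its more nucleophilic terminus, which in a nitrile oxide is the oxygen, so it expected the carbon-carbon contact to be the tighter of the two at the saddle point. On that mistaken premise, the oxygen end was thought to be the weaker partner, and its bond should therefore still be the more stretched one. The forecaster pictured an alkyne only slightly bent and a three-atom unit hardly distorted, so it expected an early transition state. For the height of the barrier, the forecaster assumed a moderate cost of distortion plus an entropic penalty. It thought that the cyano group on the ring would change the barrier only slightly.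

Which of these points can be tested? The distances come before anything else. For the carbon-carbon contact the optimised saddle point has C8-C1 at 2.22 Å at the transition state, and the same bond ends as C8-C1 at 1.44 Å at the product end of the path. The blind forecast of 2.15 Å for C8-C1 at the transition state came out 0.07 Å too short, which counts as a hit. What of the oxygen end? The same structure shows O9-C6 at 2.29 Å, against O9-C6 at 1.34 Å at the product end of the path. On this second distance, the blind forecast of 2.45 Å for O9-C6 at the transition state came out 0.16 Å too long.

A distance alone does not say how much of a bond exists. That takes bond orders, and a word on what they mean: the charges are IAO charges and the bond orders are of Wiberg's kind, in the IAO basis, at B3LYP-D3(BJ)/def2-SVP. In these terms C8-C1 has covered 22% of the way to its product bond order at the transition state, and O9-C6 has covered 17% of the way to its product bond order. The path itself has something to say as well: along the path the bonds change in one stage, with a synchronicity of 0.88 at the transition state. Where, then, does the saddle point lie between the two ends? The calculation finds that on average the two forming bonds stand at 19% of their change in bond order at the transition state. The blind forecast that the transition state would be early holds: the transition state is early.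

Does charge pass between the two molecules on the way up? The fragment charges say that partner A has given up 0.10 e of charge at the transition state, while partner B has taken up 0.10 e of charge at the transition state. The orbital energies of the separate molecules belong beside this: the gap from the HOMO of partner B to the LUMO of partner A at B3LYP-D3(BJ)/def2-SVP, 6.1 eV, is larger than the gap from the HOMO of partner A to the LUMO of partner B at B3LYP-D3(BJ)/def2-SVP, 4.9 eV.

What remains is the height of the climb, and for that a convention has to be fixed: unless something else is named, an energy here is a free energy (harmonic, 1 M) at ωB97M-V/def2-TZVP on geometries from B3LYP-D3(BJ)/def2-SVP in the gas phase, and a barrier is counted from the separated molecules. How much is released overall? Computed for the whole step is a reaction energy in free energy (harmonic, 1 M) between the separate, relaxed molecules of the two sides at ωB97M-V/def2-TZVP//B3LYP-D3(BJ)/def2-SVP in the gas phase that comes to -69.9 kcal/mol. And how high is the saddle point? The cycloaddition has a barrier in free energy (harmonic, 1 M) above the separated molecules at ωB97M-V/def2-TZVP//B3LYP-D3(BJ)/def2-SVP in the gas phase that comes to 22.0 kcal/mol. Concerning that height, the blind forecast of 21.0 kcal/mol for the barrier in free energy (harmonic, 1 M) above the separated molecules at ωB97M-V/def2-TZVP//B3LYP-D3(BJ)/def2-SVP in the gas phase came out 1.0 kcal/mol too low, which counts as a hit.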